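How far have the new bonds of this step come when its transition state is reached? The reaction is `c1csc([C:9]#[N+:7][O-:1])c1.CS[C:8]#[C:2]C>>CS[c:8]1[c:9](-c2cccs2)[n:7][o:1][c:2]1C`. The step drawn here, read from left to right, is a 1,3-dipolar cycloaddition of a nitrile oxide to an alkyne. Partner A is `[O-:1][N+:7]#[C:9]c1cccs1`, which bears O1, N7 and C9, and partner B is `C[C:2]#[C:8]SC`, which bears C2 and C8. In partner A, C9 carries the thiophene ring and is triply bonded to N7, which has a formal positive charge and is joined to O1, with its formal negative charge. In partner B, C8 carries the methylthio group, C2 carries the methyl group, and a triple bond links the two carbons. The drawing shows two bonds forming: C9-C8 and O1-C2. C9 thus ends up bound to the carbon with the sulfur group, and O1 to the carbon with the methyl group. The product ring has five atoms, O1, N7, C9, C8 and C2, and the thiophene ring, the methylthio group and the methyl group stay on it as substituents.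

What separates the reacting atoms at the saddle point? The optimised structure, which has a single imaginary frequency of 398i cm-1, shows lengths of 2.27 Å for C9-C8 and 2.28 Å for O1-C2 at the transition state. The finished ring has a C9-C8 distance of 1.45 Å at the product end of the path and an O1-C2 distance of 1.34 Å. By bond order is meant the Wiberg bond order in the IAO basis, by charge the IAO charge, at B3LYP-D3(BJ)/def2-SVP. Which of the two new bonds has come further? The bond order of C9-C8 at the transition state, 0.23, and that of O1-C2, 0.20, are about the same, and on average the two forming bonds stand at 19% of their change in bond order at the transition state. C9-C8 and O1-C2 are about equally far along at the transition state. Where between the two ends of the path does this point lie? This is an early transition state, and the path runs in one stage. And the bonds that the partners bring along? The saddle point has N7-O1 with a bond order of 1.41 at the transition state, C9-N7 with a bond order of 2.06 and C8-C2 with a bond order of 2.46.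

How high is the climb to this structure? What follows is free energy (harmonic, 1 M) at ωB97X-D/def2-SVP on geometries from B3LYP-D3(BJ)/def2-SVP in the gas phase, with each barrier counted from the complex of the two partners, wherever nothing else is named. The step has a barrier of 22.6 kcal/mol at ωB97X-D/def2-SVP//B3LYP-D3(BJ)/def2-SVP in the gas phase, in free energy (harmonic, 1 M), above the complex of the two partners. What does bending each partner into shape cost? The electronic distortion energy of partner A at B3LYP-D3(BJ)/def2-SVP in the gas phase, 16.8 kcal/mol, is larger than that of partner B, 8.0 kcal/mol. The 16.8 kcal/mol of electronic energy to distort partner A, the 8.0 kcal/mol of electronic energy to distort partner B and the electronic interaction energy of -15.0 kcal/mol between them add up to the barrier of 9.8 kcal/mol in electronic energy above the separated molecules at B3LYP-D3(BJ)/def2-SVP in the gas phase. Where does the step end? Beyond the saddle point comes a -73.5 kcal/mol reaction energy at ωB97X-D/def2-SVP//B3LYP-D3(BJ)/def2-SVP in the gas phase, in free energy (harmonic, 1 M), between the minima at the two ends of the path.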